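`c1ccc([C:6]2=[C:7](c3ncco3)[CH2:1][N:5]=[N:8][CH2:2]2)cc1`

The ring that holds the two nitrogens has six atoms. C6 carries a phenyl ring. C7 carries an oxazole ring, bonded through the carbon that lies between that ring's oxygen and nitrogen. C6 and C7 share the carbon-carbon double bond of the six-membered ring. C1 and C2 are methylene groups: C1 stands between C7 and N5, and C2 stands between C6 and N8. N5 and N8 share a double bond.

What becomes of this ring? The step as drawn is `c1ccc([C:6]2=[C:7](c3ncco3)[CH2:1][N:5]=[N:8][CH2:2]2)cc1>>c1ccc([C:6]([C:7](c2ncco2)=[CH2:1])=[CH2:2])cc1.[N:5]#[N:8]`. As drawn, from left to right, this step is a retro-Diels-Alder loss of dinitrogen from a 3,6-dihydropyridazine to a diene.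

Which bonds change? C1-N5 and C2-N8 break, so the ring opens. C1-C7 rises to a double bond, C6-C2 rises to a double bond, C7-C6 drops to a single bond, and N8-N5 rises to a triple bond. The two nitrogens leave as `N#N`, and the phenyl and oxazole rings stay on the diene `C=C(C(=C)c1ncco1)c1ccccc1`.

How high is the barrier of this step, and what does that phrase mean here? One saddle point can be quoted as several numbers, all correct. The convention comes before any value. Energies are given in electronic energy at ωB97M-V/def2-TZVP//B3LYP-D3(BJ)/def2-SVP in the gas phase, unless something else is named, and a barrier is counted from the reactant at its lowest located minimum. For this saddle point, the calculation finds a barrier in electronic energy above the reactant at its lowest located minimum at ωB97M-V/def2-TZVP//B3LYP-D3(BJ)/def2-SVP in the gas phase that comes to 14.9 kcal/mol.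

What do the other levels on these same geometries give? The barrier in electronic energy above the reactant at its lowest located minimum in the gas phase, always with the saddle point and the minima on both sides as optimised at B3LYP-D3(BJ)/def2-SVP, comes to 12.4 kcal/mol at B3LYP-D3(BJ)/def2-SVP, 10.6 kcal/mol at B3LYP-D3(BJ)/def2-TZVP, 16.8 kcal/mol at PBE0-D3(BJ)/def2-SVP, 15.1 kcal/mol at PBE0-D3(BJ)/def2-TZVP and 14.9 kcal/mol at ωB97M-V/def2-TZVP.

What does each change of level do, measured from the level at which the geometries were optimised? In the calculation, going from B3LYP-D3(BJ)/def2-SVP to B3LYP-D3(BJ)/def2-TZVP//B3LYP-D3(BJ)/def2-SVP, in electronic energy in the gas phase, lowers the barrier, counted from the reactant at its lowest located minimum, by 1.8 kcal/mol. On the same geometries, going from B3LYP-D3(BJ)/def2-SVP to PBE0-D3(BJ)/def2-SVP//B3LYP-D3(BJ)/def2-SVP, in electronic energy in the gas phase, raises the barrier, counted from the reactant at its lowest located minimum, by 4.4 kcal/mol. Again on those geometries, going from B3LYP-D3(BJ)/def2-SVP to PBE0-D3(BJ)/def2-TZVP//B3LYP-D3(BJ)/def2-SVP, in electronic energy in the gas phase, raises the barrier, counted from the reactant at its lowest located minimum, by 2.7 kcal/mol.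

Where does the step lead? The two ends of the path are the six-membered ring drawn above and the open diene with dinitrogen beside it. The step has a reaction energy in electronic energy between the minima at the two ends of the path at B3LYP-D3(BJ)/def2-SVP in the gas phase that comes to -30.6 kcal/mol. It has a reaction energy in electronic energy between the minima at the two ends of the path at ωB97M-V/def2-TZVP//B3LYP-D3(BJ)/def2-SVP in the gas phase that comes to -36.4 kcal/mol.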